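How can one saddle point have several barriers, and which number is the barrier of this step?

Let us begin with the structures, because every one of those numbers belongs to the same change: `c1ccc(S/[CH:4]=[CH:5]/[CH:2]=[CH2:3])cc1.FC[CH:7]=[O:6]>>FC[C@@H:7]1[CH2:3][CH:2]=[CH:5][C@@H:4](Sc2ccccc2)[O:6]1`. C4 carries the sulfur with its phenyl ring, and its neighbour C5 carries only hydrogen. C3 is the bare methylene end of the chain C3, C2, C5, C4. In the other molecule, C7 is the aldehyde carbon, double-bonded to O6, and a fluoromethyl group stands next to it. Two bonds form, C3-C7 and C4-O6, and the product has a six-membered ring of O6, C7, C3, C2, C5 and C4. C2-C5 rises to a double bond. C3-C2, C5-C4 and C7-O6 each drop to a single bond. As drawn, from left to right, this step is a hetero-Diels-Alder reaction of a diene with a heterodienophile.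

Now your question splits into several. How high does the saddle point stand above the separated molecules? How far does that figure move from one kind of energy to the next? What do other levels of theory give on the same geometries, and what does a surrounding medium do?

We need one agreed starting point. The setting, unless another is named: electronic energy, ωB97M-V/def2-TZVP//B3LYP-D3(BJ)/def2-SVP, the gas phase, with a barrier measured from the separated molecules. The path computed for this step runs through the exo saddle point, though the endo one is lower in energy. For the bare electronic energy, the calculation arrives at a barrier that comes to 19.0 kcal/mol in electronic energy above the separated molecules at ωB97M-V/def2-TZVP//B3LYP-D3(BJ)/def2-SVP in the gas phase.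

Now go through the kinds of energy one at a time. With zero-point energy counted, the step has a barrier that comes to 21.5 kcal/mol in electronic energy with zero-point energy above the separated molecules at ωB97M-V/def2-TZVP//B3LYP-D3(BJ)/def2-SVP in the gas phase. Enthalpy is the next kind, and here we meet a barrier that comes to 20.3 kcal/mol in enthalpy above the separated molecules at ωB97M-V/def2-TZVP//B3LYP-D3(BJ)/def2-SVP in the gas phase. Free energy follows, in its harmonic form, with a barrier that comes to 35.8 kcal/mol in free energy (harmonic, 1 atm) above the separated molecules at ωB97M-V/def2-TZVP//B3LYP-D3(BJ)/def2-SVP in the gas phase.

The soft vibrations can be treated differently. The treatment of low modes after Grimme gives each vibration an entropy between that of a harmonic oscillator and that of a free rotor, and the softer the vibration, the closer to the rotor, while zero-point energy and enthalpy stay harmonic. That treatment yields a barrier that comes to 35.9 kcal/mol in free energy (low modes after Grimme, 1 atm) above the separated molecules at ωB97M-V/def2-TZVP//B3LYP-D3(BJ)/def2-SVP in the gas phase.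

The standard state is the remaining choice. The harmonic treatment then has a barrier that comes to 33.9 kcal/mol in free energy (harmonic, 1 M) above the separated molecules at ωB97M-V/def2-TZVP//B3LYP-D3(BJ)/def2-SVP in the gas phase. With the low modes after Grimme, the calculation reaches a barrier that comes to 34.0 kcal/mol in free energy (low modes after Grimme, 1 M) above the separated molecules at ωB97M-V/def2-TZVP//B3LYP-D3(BJ)/def2-SVP in the gas phase.

Next, keep the geometries and change the level of theory. The barrier in electronic energy above the separated molecules in the gas phase, always with the saddle point and the minima on both sides as optimised at B3LYP-D3(BJ)/def2-SVP, comes to 12.0 kcal/mol at B3LYP-D3(BJ)/def2-SVP, 17.5 kcal/mol at M06-2X/6-311+G(d,p), 14.8 kcal/mol at M06-2X/6-31G(d) and 19.0 kcal/mol at ωB97M-V/def2-TZVP. Each shift can also be stated against the geometry's own level. Set against B3LYP-D3(BJ)/def2-SVP, M06-2X/6-311+G(d,p)//B3LYP-D3(BJ)/def2-SVP raises the barrier, counted from the separated molecules, by 5.5 kcal/mol; both barriers are in electronic energy in the gas phase. Likewise, set against B3LYP-D3(BJ)/def2-SVP, M06-2X/6-31G(d)//B3LYP-D3(BJ)/def2-SVP raises the barrier, counted from the separated molecules, by 2.8 kcal/mol; both barriers are in electronic energy in the gas phase.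

Now for the medium. Going from the gas phase to a conductor-like polarizable continuum model of acetonitrile at B3LYP-D3(BJ)/def2-SVP, in electronic energy, raises the barrier, counted from the separated molecules, by 1.7 kcal/mol. Next, going from the gas phase to the SMD (solvation model based on density) continuum model of acetonitrile at B3LYP-D3(BJ)/def2-SVP, in electronic energy, raises the barrier, counted from the separated molecules, by 1.5 kcal/mol. Finally, going from the gas phase to the SMD (solvation model based on density) continuum model of toluene at B3LYP-D3(BJ)/def2-SVP, in electronic energy, moves the barrier, counted from the separated molecules, by 0.9 kcal/mol: the two values count as about the same.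

Where does the step lead? The path ends with a -24.4 kcal/mol reaction energy in electronic energy between the minima at the two ends of the path at B3LYP-D3(BJ)/def2-SVP in the gas phase. The ring closure comes with a -26.9 kcal/mol reaction energy in electronic energy between the minima at the two ends of the path at ωB97M-V/def2-TZVP//B3LYP-D3(BJ)/def2-SVP in the gas phase.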